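`CC[C:5]1=[C:1](OC)[CH2:3][O:8][C:4](=O)[CH2:7]1>>CC[C:5]([C:1](OC)=[CH2:3])=[CH2:7].O=[C:4]=[O:8]`

`CO[C:1]1=[C:5](O[Si](C)(C)C)[CH2:7][C:4](=O)[O:8][CH2:3]1>>CO[C:1]([C:5](O[Si](C)(C)C)=[CH2:7])=[CH2:3].O=[C:4]=[O:8]`

Taken from left to right as drawn, each of the two reactions is a retro-hetero-Diels-Alder loss of carbon dioxide from a 3,6-dihydro-2-pyranone to a diene.

Both reactions share one skeleton: a six-membered ring with one ring oxygen, an ester carbonyl inside the ring, one carbon-carbon double bond and a methoxy group on that double bond. The left-hand side of each reaction holds this one ring compound. The right-hand side holds two molecules: an open-chain diene and carbon dioxide. For the ethyl member and the trimethylsiloxy member alike, C7-C4 breaks and C3-O8 breaks, and the ring is gone. The carbon dioxide is made up of C4, O8 and the carbonyl oxygen on C4, and O8-C4 rises to a double bond. In the diene, C7-C5 rises to a double bond and C1-C3 rises to a double bond, while C5-C1 drops to a single bond. The one group that changes stands on C5: an ethyl group in the ethyl member, and in the trimethylsiloxy member a trimethylsiloxy group, attached through its oxygen. On the left-hand side, C5 is a carbon of the ring double bond, which puts the group on an atom whose bonds change, next to C7 and C1. On the right-hand side, the group stands on C5 as an inner carbon of the diene, beside the methylene end C7.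

Reaction energies are ranked with their signs, the more negative being the lower, and not ranked at 1.0 kcal/mol or less apart; only the level changes; the reaction energies stay electronic and in the gas phase; for both members the reaction energy is taken between the separate, relaxed molecules of the two sides, right-hand side less left-hand side; the same structures, those optimised at B3LYP-D3(BJ)/def2-SVP, are used at both levels.

The ethyl member has a reaction energy of -1.3 kcal/mol at B3LYP-D3(BJ)/def2-SVP, the trimethylsiloxy member one of -2.1 kcal/mol; neither is named as the lower, since 0.8 kcal/mol is too close to call.

At ωB97M-V/def2-TZVP the reaction energy of the ethyl member is -2.3 kcal/mol and that of the trimethylsiloxy member -3.7 kcal/mol; the trimethylsiloxy member's reaction energy is the lower of the two, by 1.4 kcal/mol.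

On paper, the trimethylsiloxy member's reaction forwards and the ethyl member's backwards add up to an exchange, whose energy is the trimethylsiloxy member's reaction energy less the ethyl member's.

Between B3LYP-D3(BJ)/def2-SVP and ωB97M-V/def2-TZVP the shifts in reaction energy are -1.0 kcal/mol for the ethyl member, -1.6 kcal/mol for the trimethylsiloxy member; the difference was -0.8 kcal/mol and becomes -1.4 kcal/mol: a change of 0.6 kcal/mol.

For this class the count runs over 387 pairs, which draw on 306 reactions: this change of level shifts a reaction energy by 1.3 kcal/mol and the difference within a pair by 0.4 kcal/mol, median sizes; in eight pairs out of ten the difference changes by at most 1.2 kcal/mol; of 285 pairs with a lower member at B3LYP-D3(BJ)/def2-SVP, that member is still the lower at ωB97M-V/def2-TZVP in 254, the other one in none, and the call is too close in 31; this pair is one of the pairs counted for the class.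

If a further pair from the class is to be judged, take the difference at ωB97M-V/def2-TZVP to be its value at B3LYP-D3(BJ)/def2-SVP: within 1.2 kcal/mol of that value eight times out of ten; the ranking is kept in 254 of 285 ranked pairs; one reaction energy alone shifts by 1.3 kcal/mol in the median, at least double the 0.4 kcal/mol of a difference; agreement between the two settings is counted; the accuracy of either level is a separate matter.

For this pair the rule is off by 0.6 kcal/mol, a miss within the 1.2 kcal/mol that covers eight pairs in ten; and a ranking is possible at ωB97M-V/def2-TZVP (the trimethylsiloxy member lower) but not at B3LYP-D3(BJ)/def2-SVP.

How often such an estimate holds was counted on some computed cases of the class; for further cases it may hold less often.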